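I start with what the forecaster could see. It saw the structures, the bonds that change, the level and the medium. It could not see any energy, any length or any bond order from the calculation. I begin from the same drawing: `O=[C:6]1[CH2:5][C:8](c2c(F)c(F)c(F)c(F)c2F)=[CH:4][CH2:7][O:9]1>>O=[C:6]=[O:9].Fc1c(F)c(F)c([C:8](=[CH2:5])[CH:4]=[CH2:7])c(F)c1F`

As drawn, from left to right, this step is a retro-hetero-Diels-Alder loss of carbon dioxide from a 3,6-dihydro-2-pyranone to a diene.

I read the reactant slowly. It is a six-membered ring. Its atoms run C6, C5, C8, C4, C7, O9 and back to C6. C6 carries the carbonyl oxygen. O9 is the ring oxygen. C5 and C7 are the two methylene carbons. C8 carries the pentafluorophenyl group and a double bond to C4.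

Now the changes, one at a time. C5-C6 breaks. C7-O9 breaks. C5-C8 rises to a double bond. C4-C7 rises to a double bond. C8-C4 drops to a single bond. O9-C6 rises to a double bond. I commit to that reading. C6 leaves with both its oxygens as carbon dioxide, and the four carbons stay behind as the diene with the fluorinated ring on C8.

Three questions stay open: how high the barrier is, how long the breaking bonds are at the transition state, and where that transition state lies on the path.

The forecaster reasoned that two sigma bonds would have to break in concert, and it guessed a figure for the barrier on those grounds. The forecaster reasoned that the loss of a very stable small molecule and the conjugation of the diene with the fluorinated ring would leave the energy change close to thermoneutral. A step like that should have its transition state near the middle of the path. The forecaster argued that the carbon-oxygen bond would be weaker and more polarized than the carbon-carbon bond. It expected the growing linearity of the carbon dioxide fragment to help that stretch. It guessed a length for each breaking bond, with C7-O9 the longer of the two.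

Now I open the calculation. The level is ωB97M-V/def2-TZVP//B3LYP-D3(BJ)/def2-SVP in the gas phase and the energies are given in electronic energy, unless something else is named; a barrier is counted from the reactant at its lowest located minimum.

I take the whole step before the climb. For the two sides the calculation gives a reaction energy of 1.5 kcal/mol in electronic energy between the separate, relaxed molecules of the two sides at ωB97M-V/def2-TZVP//B3LYP-D3(BJ)/def2-SVP in the gas phase.

Next the climb itself. The step needs a 46.7 kcal/mol barrier in electronic energy above the reactant at its lowest located minimum at ωB97M-V/def2-TZVP//B3LYP-D3(BJ)/def2-SVP in the gas phase. The blind forecast of 40.0 kcal/mol for the barrier in electronic energy above the reactant at its lowest located minimum at ωB97M-V/def2-TZVP//B3LYP-D3(BJ)/def2-SVP in the gas phase was 6.7 kcal/mol too low.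

I go to the saddle point. The optimised structure has a single imaginary frequency of 535i cm-1. Of the stretching of the two breaking bonds in the imaginary mode, C5-C6 makes up 61%.

I take the carbon-carbon bond next. The path runs from C5-C6 at 1.52 Å at the reactant end of the path to C5-C6 at 1.77 Å at the transition state. The forecast of 2.10 Å for C5-C6 was 0.33 Å too long.

Then the carbon-oxygen bond. Here the path runs from C7-O9 at 1.43 Å at the reactant end of the path to C7-O9 at 2.20 Å at the transition state. The forecast of 2.20 Å for C7-O9 was exactly right, which counts as a hit.

Lengths are done, and I move to bond orders. By bond order is meant the Wiberg bond order in the IAO basis, by charge the IAO charge, at B3LYP-D3(BJ)/def2-SVP. For the two breaking bonds I read C5-C6 with a bond order of 0.62 at the transition state and C7-O9 with a bond order of 0.27. The diene side shows C5-C8 with a bond order of 1.27, C4-C7 with a bond order of 1.53 and C8-C4 with a bond order of 1.35. The carbon dioxide side shows O9-C6 with a bond order of 1.51.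

Now I put those bond orders on the path. C7-O9 has made 71% of its change in bond order, and C5-C6 has made 36% of its change in bond order. Along the path C7-O9 changes before C5-C6. Along the path the bonds change in one stage, with a synchronicity of 0.67 at the transition state. The two breaking bonds have made 54% of their change in bond order on average at the transition state. The blind forecast that the transition state would be central holds: the transition state is central.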